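Start with the ring in `C[C@@H:4]1[C:6](=O)[CH:7]=[C:3]1c1ccc(C#N)cc1`: four carbons, with a methyl group and a hydrogen on C4, the carbonyl at C6, a hydrogen on C7, and on C3 a phenyl ring with a cyano group para to the point of attachment. C3 and C7 share the ring double bond. The bond that has to go, C6-C4, joins the carbonyl carbon to the methyl-bearing carbon, and the aryl group stands one atom away from it on C3.

Drawn out in full, the change is `C[C@@H:4]1[C:6](=O)[CH:7]=[C:3]1c1ccc(C#N)cc1>>C/[CH:4]=[C:3](/c1ccc(C#N)cc1)[CH:7]=[C:6]=O`.

The step drawn here, read from left to right, is an electrocyclic ring opening of a cyclobutenone to a vinylketene.

One bond breaks, C6-C4. C7-C3 drops to a single bond, while C6-C7 and C3-C4 each rise to a double bond. C6 ends up doubly bonded to both C7 and oxygen.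

Anyone planning to make this vinylketene has a few plain questions. How long is C6-C4 at the top of the path? Do the other three bonds keep pace with it? Does either carbon of the breaking bond pick up charge? And how high is the climb?

By bond order is meant the Wiberg bond order in the IAO basis, by charge the IAO charge, at B3LYP-D3(BJ)/def2-SVP.

The ring bond starts out with C6-C4 measuring 1.57 Å at the reactant end of the path. The optimised saddle point has C6-C4 measuring 2.10 Å at the transition state and C6-C4 with a bond order of 0.41. C6-C4 has made 58% of its change in bond order. At that point the remaining bonds show C6-C7 with a bond order of 1.35, C3-C4 with a bond order of 1.29 and C7-C3 with a bond order of 1.34. This is a central transition state, and along the path the bonds change in one stage.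

Now the two carbons that part company. The reactant carries 0.37 e on C6 at the reactant end of the path and -0.15 e on C4. The saddle point carries 0.40 e on C6 at the transition state and -0.20 e on C4.

That leaves the cost. Read every energy as enthalpy at ωB97M-V/def2-TZVP on geometries from B3LYP-D3(BJ)/def2-SVP in the gas phase unless the sentence names something else, and every barrier as measured from the reactant at its lowest located minimum. Getting over the saddle point takes a barrier in enthalpy above the reactant at its lowest located minimum at ωB97M-V/def2-TZVP//B3LYP-D3(BJ)/def2-SVP in the gas phase that comes to 29.5 kcal/mol.

What does a continuum solvent do to that climb? At B3LYP-D3(BJ)/def2-SVP, in electronic energy, the SMD (solvation model based on density) continuum model of toluene in place of the gas phase raises the barrier, counted from the reactant at its lowest located minimum, by 1.4 kcal/mol. For a polar choice, at B3LYP-D3(BJ)/def2-SVP, in electronic energy, the SMD (solvation model based on density) continuum model of acetonitrile in place of the gas phase raises the barrier, counted from the reactant at its lowest located minimum, by 2.5 kcal/mol.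

Last comes the end point, the open-chain `C/C=C(\C=C=O)c1ccc(C#N)cc1`. The step closes with a -0.1 kcal/mol reaction energy in enthalpy between the reactant and the product, each at its lowest located minimum at ωB97M-V/def2-TZVP//B3LYP-D3(BJ)/def2-SVP in the gas phase.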